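Here is the step on the board: `O=C(c1cccc([C:1]2=[CH:9][C:2](=[O:4])[C:3](=[O:6])[O:5]2)c1)C(F)(F)F>>O=C(c1cccc([C:1]([CH:9]=[C:2]=[O:4])=[O:5])c1)C(F)(F)F.[C-:3]#[O+:6]`. The reactant's ring has five atoms. C1 carries the aryl ring, whose meta position holds the trifluoroacetyl group, and C1 is also joined to O5 and to C9, which bears the ring's one hydrogen. C2 bears O4 as a ketone oxygen and C3 bears O6 as a carbonyl oxygen, so C3 sits between a ketone carbon and the ring oxygen. Two bonds break, O5-C3 and C3-C2, and C3 departs with O6 as carbon monoxide. On the product side O5-C1 rises to a double bond, C9-C1 drops to a single bond, C2-C9 rises to a double bond and C3-O6 rises to a triple bond.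

The step drawn here, read from left to right, is a loss of carbon monoxide from a furan-2,3-dione to an alpha-oxoketene.

How high is the saddle point on the way there? And once we quote a height, which height do we mean: how far does it move with the kind of energy, and how far with the level of theory on the same geometries?

Unless something else is named, an energy here is an electronic energy at ωB97M-V/def2-TZVP on geometries from B3LYP-D3(BJ)/def2-SVP in the gas phase, and a barrier is counted from the reactant at its lowest located minimum. For the saddle point the calculation finds a barrier in electronic energy above the reactant at its lowest located minimum at ωB97M-V/def2-TZVP//B3LYP-D3(BJ)/def2-SVP in the gas phase that comes to 27.2 kcal/mol.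

Now we work through the kinds of energy. Zero-point energy is the vibrational energy a molecule retains even in its lowest vibrational state. With that term in, we write a barrier in electronic energy with zero-point energy above the reactant at its lowest located minimum at ωB97M-V/def2-TZVP//B3LYP-D3(BJ)/def2-SVP in the gas phase that comes to 24.5 kcal/mol. Enthalpy comes next, with a barrier in enthalpy above the reactant at its lowest located minimum at ωB97M-V/def2-TZVP//B3LYP-D3(BJ)/def2-SVP in the gas phase that comes to 25.2 kcal/mol. Then we reach free energy, with a barrier in free energy (harmonic, 1 atm) above the reactant at its lowest located minimum at ωB97M-V/def2-TZVP//B3LYP-D3(BJ)/def2-SVP in the gas phase that comes to 22.5 kcal/mol. Switching the treatment of the low modes, we have a barrier in free energy (low modes after Grimme, 1 atm) above the reactant at its lowest located minimum at ωB97M-V/def2-TZVP//B3LYP-D3(BJ)/def2-SVP in the gas phase that comes to 23.2 kcal/mol. The standard state is our remaining choice, and here we have a barrier in free energy (harmonic, 1 M) above the reactant at its lowest located minimum at ωB97M-V/def2-TZVP//B3LYP-D3(BJ)/def2-SVP in the gas phase that comes to 22.5 kcal/mol. With low modes and standard state both switched, we write a barrier in free energy (low modes after Grimme, 1 M) above the reactant at its lowest located minimum at ωB97M-V/def2-TZVP//B3LYP-D3(BJ)/def2-SVP in the gas phase that comes to 23.2 kcal/mol.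

Now we hold the geometries fixed and change the level of theory. The barrier in electronic energy above the reactant at its lowest located minimum in the gas phase, always with the saddle point and the minima on both sides as optimised at B3LYP-D3(BJ)/def2-SVP, comes to 27.3 kcal/mol at B3LYP-D3(BJ)/def2-SVP, 26.4 kcal/mol at B3LYP-D3(BJ)/6-31G(d), 24.2 kcal/mol at B3LYP-D3(BJ)/def2-TZVP, 30.0 kcal/mol at M06-2X/6-31G(d) and 27.2 kcal/mol at ωB97M-V/def2-TZVP. We can also set each level against the one that produced the geometries. Staying with the same functional, in electronic energy in the gas phase, the change from B3LYP-D3(BJ)/def2-SVP to B3LYP-D3(BJ)/6-31G(d)//B3LYP-D3(BJ)/def2-SVP moves the barrier, counted from the reactant at its lowest located minimum, by 0.9 kcal/mol, which counts as about the same. With the other basis of that functional, in electronic energy in the gas phase, the change from B3LYP-D3(BJ)/def2-SVP to B3LYP-D3(BJ)/def2-TZVP//B3LYP-D3(BJ)/def2-SVP lowers the barrier, counted from the reactant at its lowest located minimum, by 3.1 kcal/mol. Lastly, in electronic energy in the gas phase, the change from B3LYP-D3(BJ)/def2-SVP to M06-2X/6-31G(d)//B3LYP-D3(BJ)/def2-SVP raises the barrier, counted from the reactant at its lowest located minimum, by 2.7 kcal/mol.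

Where does the step lead? The step shows a 17.8 kcal/mol reaction energy in electronic energy between the minima at the two ends of the path at B3LYP-D3(BJ)/def2-SVP in the gas phase. It also shows an 11.1 kcal/mol reaction energy in electronic energy between the minima at the two ends of the path at ωB97M-V/def2-TZVP//B3LYP-D3(BJ)/def2-SVP in the gas phase.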